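The forecaster in this case worked from a drawing and a question. It had the structures, the bonds that change, the level and the medium. The energies, lengths, bond orders and charges of the calculation lay outside its view. The drawing shows `C[O-:8].C#CC[N+:2](C)(C)[CH3:6]>>C[O:8][CH3:6].C#CC[N:2](C)C`. The step drawn here, read from left to right, is a bimolecular nucleophilic substitution at an onium salt by an anion. Partner A is `C[O-:8]`, which bears O8, and partner B is `C#CC[N+:2](C)(C)[CH3:6]`, which bears N2 and C6.

The negative formal charge sits on O8 and the positive formal charge on N2. N2 carries three methyl groups and a methylene group that leads on to a carbon-carbon triple bond, and C6 is one of the three methyl carbons. O8-C6 forms and C6-N2 breaks, so a pair of oppositely charged ions on the left gives two neutral molecules on the right. The methylene group and the triple bond stand outside the list of bonds that change.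

The forecaster reasoned that methoxide is a strong, compact nucleophile and that a methyl carbon is an ideal substrate for it. It assumed that the continuum would lift the barrier, since the anion should be well solvated at the start. The forecaster judged the height of the barrier from these points and committed itself to a single figure. For the geometry, the forecaster pictured a methyl transfer between nitrogen and oxygen that would be quite symmetric in bonding terms. It expected C6-N2 to be stretched beyond its normal length at the transition state. It expected O8-C6 to be slightly longer than that, since the oxygen would be the incoming partner. The forecaster expected a planar methyl group with both partner atoms at similar distances, and it concluded that the transition state would be central.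

The calculation can now be set beside this reasoning, one item at a time. The path has a single stage.

The question of the lengths starts with the bond to oxygen. At the far end of the path this bond appears as O8-C6 at 1.41 Å at the product end of the path. The optimised saddle point has O8-C6 at 2.03 Å at the transition state. The forecast of 2.05 Å for O8-C6 came out 0.02 Å too long, which counts as a hit. The bond to nitrogen enters the path as C6-N2 at 1.50 Å at the reactant end of the path. In the same saddle point the computed structure holds C6-N2 at 1.88 Å at the transition state. The forecast of 1.98 Å for C6-N2 came out 0.10 Å too long, which counts as a hit. The three reacting atoms are arranged with an angle O8-C6-N2 of 179° at the transition state.

For the state of the bonds, by bond order is meant the Wiberg bond order in the IAO basis, by charge the IAO charge, at B3LYP-D3(BJ)/ma-def2-SVP (with p functions on hydrogen). On that measure the saddle point carries a bond order of 0.36 for O8-C6 at the transition state and a bond order of 0.52 for C6-N2. Set against the two ends of the path, O8-C6 stands at 37% of its change in bond order, and C6-N2 stands at 45% of its change in bond order. On average the two forming and breaking bonds stand at 41% of their change in bond order. The blind forecast that the transition state would be central holds: this is a central transition state.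

For the energies that come next, unless something else is named, barriers are counted from the separated molecules and given in electronic energy, in a conductor-like polarizable continuum model of acetonitrile, at ωB97M-V/def2-TZVP//B3LYP-D3(BJ)/ma-def2-SVP (with p functions on hydrogen); the geometries were optimised in that medium too. The frontier orbitals of the two partners are the natural place to begin, and here the calculation places the HOMO of partner A at -4.8 eV at B3LYP-D3(BJ)/ma-def2-SVP (with p functions on hydrogen) and the LUMO of partner B at -0.6 eV at B3LYP-D3(BJ)/ma-def2-SVP (with p functions on hydrogen). The gap from the HOMO of partner A to the LUMO of partner B at B3LYP-D3(BJ)/ma-def2-SVP (with p functions on hydrogen), 4.3 eV, is smaller than the gap from the HOMO of partner B to the LUMO of partner A at B3LYP-D3(BJ)/ma-def2-SVP (with p functions on hydrogen), 8.9 eV.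

The charges speak to the same pair of partners. At the saddle point, partner A has given up 0.29 e of charge at the transition state, and partner B has taken up 0.29 e of charge at the transition state. On the attacking oxygen the path opens with O8 with a charge of -0.90 e at the reactant end of the path, and the saddle point has O8 with a charge of -0.78 e at the transition state. At the carbon under attack the path opens with C6 with a charge of -0.29 e at the reactant end of the path, and the saddle point has C6 with a charge of -0.20 e at the transition state. The nitrogen enters as N2 with a charge of 0.09 e at the reactant end of the path and stands at the saddle point as N2 with a charge of -0.05 e at the transition state.

Across the whole step the calculation gives a reaction energy of -32.7 kcal/mol between the separate, relaxed molecules of the two sides, in electronic energy at ωB97M-V/def2-TZVP//B3LYP-D3(BJ)/ma-def2-SVP (with p functions on hydrogen) in a conductor-like polarizable continuum model of acetonitrile. The energy of the saddle point can be divided into what each partner pays for its shape and what the two partners gain from each other. The 0.2 kcal/mol of electronic energy to distort partner A, the 24.7 kcal/mol of electronic energy to distort partner B and the electronic interaction energy of -13.7 kcal/mol between them add up to the barrier of 11.2 kcal/mol in electronic energy above the separated molecules at B3LYP-D3(BJ)/ma-def2-SVP (with p functions on hydrogen) in a conductor-like polarizable continuum model of acetonitrile. The barrier on which this discussion rests is a 9.7 kcal/mol barrier above the separated molecules, in electronic energy at ωB97M-V/def2-TZVP//B3LYP-D3(BJ)/ma-def2-SVP (with p functions on hydrogen) in a conductor-like polarizable continuum model of acetonitrile. The blind forecast of 15.0 kcal/mol for the barrier in electronic energy above the separated molecules at ωB97M-V/def2-TZVP//B3LYP-D3(BJ)/ma-def2-SVP (with p functions on hydrogen) in a conductor-like polarizable continuum model of acetonitrile came out 5.3 kcal/mol too high.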